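Start with what the forecaster could see, and what not. It had the two drawn structures, the list of bonds that change, and the method to be used; it had no number from the calculation. You can look at the same drawing now. The open chain is `[H]/[N:7]=[CH:8]/[CH:9]=[C:3](N)N`. Follow it: N7 is doubly bonded to C8, C8 is singly bonded to C9, C9 is doubly bonded to C3, and C3 carries two amino groups. The product is `N[C:3]1(N)[C@H:9]2[NH:7][C@H:8]21`. What has to happen between the two? C3-C8 forms and C9-N7 forms. In the product you find two three-membered rings, one made of C3, C8 and C9, the other of N7, C8 and C9, and they share the edge between C8 and C9. The second of them contains the nitrogen.

How did the forecaster reason from this drawing? The forecaster reasoned that closing an open four-atom chain into such a cage should be a thermally disfavoured process. It expected a heavy penalty on the barrier from that. The forecaster argued that the two amino groups on C3 would give only partial relief. On the geometry, the forecaster pictured C3 attacking C8 as the opening event, with N7 expected to swing onto C9 afterward. It therefore expected C3-C8 to be the shorter of the two contacts at the saddle point, and it expected C9-N7 to be still long. As for the position of the saddle point, the forecaster thought the product would lie much above the reactant. It reasoned that the cage should be almost assembled before the energy could turn over, so the saddle point should look like the product.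

Now to the calculation, one item after the other. How many stages are there? Here the path runs in one stage, and the reacting atoms N7, C8, C9 and C3 form a ring of four atoms at the saddle point. Take the carbon-carbon contact. The optimised saddle point has C3-C8 at 1.62 Å at the transition state, set against C3-C8 at 1.51 Å at the product end of the path. The blind forecast of 2.02 Å for C3-C8 at the transition state is 0.40 Å longer than the calculated value. And the contact to nitrogen? The same structure shows C9-N7 at 2.05 Å, while the cage ends with C9-N7 at 1.49 Å at the product end of the path. For this second distance, the blind forecast of 2.25 Å for C9-N7 at the transition state is 0.20 Å longer than the calculated value.

Lengths are one yardstick; bond orders are another. A word on definitions: bond orders are Wiberg bond orders in the IAO basis and charges are IAO charges, at B3LYP-D3(BJ)/def2-SVP. By that count C3-C8 has made 79% of its change in bond order at the transition state, and C9-N7 has made 64% of its change in bond order. Averaged, the two forming bonds have made 72% of their change in bond order on average. Where does that place the saddle point along the path? The blind forecast that the transition state would be late holds: the saddle point is late.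

That leaves the energies, and you need the convention for them: barriers are counted from the minimum at the reactant end of the path; unless something else is named they are given in electronic energy, in the gas phase, at ωB97M-V/def2-TZVP//B3LYP-D3(BJ)/def2-SVP. How far apart are the two ends? The computed path has a reaction energy of 53.8 kcal/mol in electronic energy between the minima at the two ends of the path at ωB97M-V/def2-TZVP//B3LYP-D3(BJ)/def2-SVP in the gas phase. How high is the climb? You can check it with another functional on the same geometries, which yields an 88.0 kcal/mol barrier in electronic energy above the minimum at the reactant end of the path at M06-2X/def2-TZVP//B3LYP-D3(BJ)/def2-SVP in the gas phase. The reference value is an 88.2 kcal/mol barrier in electronic energy above the minimum at the reactant end of the path at ωB97M-V/def2-TZVP//B3LYP-D3(BJ)/def2-SVP in the gas phase. On the height of the climb, the blind forecast of 48.0 kcal/mol for the barrier in electronic energy above the minimum at the reactant end of the path at ωB97M-V/def2-TZVP//B3LYP-D3(BJ)/def2-SVP in the gas phase lies 40.2 kcal/mol under the calculated value.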